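In `C[C:4](=O)[O:7]/[CH:2]=[N:1]/c1cccc(C(F)(F)F)c1>>C[C:4](=O)[N:1](c1cccc(C(F)(F)F)c1)[CH:2]=[O:7]` an acetyl group sits on O7 and an aryl ring sits on N1, with C2 between these two atoms. The step drawn here, read from left to right, is a Mumm rearrangement.

How many molecules take part? One stands on each side of the arrow: reactant and product are isomers, and the drawing holds no second molecule.

What is bonded to what in the reactant? C2 bears one hydrogen, is singly bonded to O7 and doubly bonded to N1. O7 links C2 to C4, the carbonyl carbon of the acetyl group, and C4 also bears a methyl group and a carbonyl oxygen. The aryl ring on N1 carries a trifluoromethyl group, meta to N1.

Which bonds change? C4 and N1 stand three bonds apart in the reactant, linked through O7 and C2. N1-C4 forms and O7-C4 breaks. C2-O7 rises to a double bond, and C2-N1 drops to a single bond.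

What is new in the product? N1 now bears three carbon groups: the acetyl group through C4, the aryl ring, and a formyl group made up of C2 and O7.

Measured from the reactant at its lowest located minimum, the two barriers share one level, B3LYP-D3(BJ)/def2-SVP in the gas phase, which also gave geometries and harmonic frequencies; in this class one molecule passes through the saddle point. A barrier with zero-point energy is the electronic barrier plus the change in the energy that vibrations retain at absolute zero. On this step a correction of -0.8 kcal/mol links the electronic barrier, 22.4 kcal/mol, to the barrier with zero-point energy, 21.6 kcal/mol. The class is counted over 155 steps: their median correction is -0.8 kcal/mol, and four in five of them fall between -1.1 kcal/mol and -0.6 kcal/mol; the step told here lies inside that range. Take 0.8 kcal/mol off a further step's electronic barrier to estimate its barrier with zero-point energy; of the class's counted steps at least four in five lay within the margin, 0.3 kcal/mol. Checked on this step itself: 21.6 kcal/mol from the rule, 21.6 kcal/mol from the calculation, a distance of 0.0 kcal/mol, inside the margin.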